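Look first at what sits on the reacting atoms, because the whole case starts there. Take the ethyl member, drawn as `CC[c:9]1o[cH:4][cH:3][cH:7]1.FC[CH:5]=[O:1]>>CC[C@@:9]12O[C@@H:4]([CH:3]=[CH:7]1)[O:1][C@H:5]2CF`. The ring carbon C9 carries the ethyl group and C4, the other ring carbon that reacts, carries a hydrogen. On the aldehyde, C5 bears a hydrogen and a fluorine-bearing methylene group, and O1 is the carbonyl oxygen.

Which bonds must form? Two of them: C9-C5 and C4-O1. The reacting atoms form a ring of six atoms at the transition state. In the product, `CC[C@@:9]12[CH:7]=[CH:3][C@@H:4]([O:1][C@H:5]1CF)O2`, C5-O1 drops to a single bond and C7-C3 rises to a double bond.

What differs from member to member? You change only the group on C9, directly on a reacting atom. The furans are `CC[c:9]1[cH:7][cH:3][cH:4]o1`, `CC(=O)N[c:9]1[cH:7][cH:3][cH:4]o1`, `CS[c:9]1[cH:7][cH:3][cH:4]o1` and `CO[c:9]1[cH:7][cH:3][cH:4]o1`, and each meets the same aldehyde, `O=CCF`. The ethyl member binds C9 to a carbon. The other three bind it to a heteroatom: nitrogen in the acetamido member, sulfur in the methylthio member and oxygen in the methoxy member.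

What would you predict from these drawings? The forecaster reasoned that the fluorine would make the aldehyde electron-poor, and that electron flow from the furan to the carbonyl would govern the step. A richer ring should then mean a lower barrier. The forecaster expected that the oxygen lone pair of the methoxy group would give the strongest push and the lowest barrier. The methylthio group should come second, its sulfur lone pair being high in energy and polarisable. The forecaster thought that the acetamido group would come third, with its nitrogen lone pair shared with the acyl carbonyl and its size adding a cost. The forecaster reasoned that the ethyl group would activate the furan least for want of a lone pair, and that it would give the highest barrier.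

Now for the energies: energies are given in electronic energy at ωB97M-V/def2-TZVP//B3LYP-D3(BJ)/def2-SVP in the gas phase and a barrier is counted from the separated molecules, unless something else is named. The blind forecast that the barriers would rise in the order the methoxy member, the methylthio member, the acetamido member and the ethyl member does not hold: in rising order of the barrier in electronic energy above the separated molecules at ωB97M-V/def2-TZVP//B3LYP-D3(BJ)/def2-SVP in the gas phase: the acetamido member, 19.6 kcal/mol, and the ethyl member, 20.2 kcal/mol, about the same; the methoxy member, 22.0 kcal/mol, and the methylthio member, 22.5 kcal/mol, about the same. The calculation leaves you with a range of 2.9 kcal/mol between the lowest and the highest value of the barrier in electronic energy above the separated molecules at ωB97M-V/def2-TZVP//B3LYP-D3(BJ)/def2-SVP in the gas phase in the series. Next to it stands a range of 2.2 kcal/mol between the lowest and the highest value of the barrier in electronic energy above the separated molecules at B3LYP-D3(BJ)/def2-SVP in the gas phase in the series.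

What does the transition state look like? For the structures that come next, bond orders are Wiberg bond orders in the IAO basis and charges are IAO charges, at B3LYP-D3(BJ)/def2-SVP. The transition state is central in all four members.

Start with the atom that carries the group. In rising order of the charge on C9 at the transition state: the methylthio member, 0.06 e; the ethyl member, 0.18 e; the acetamido member, 0.25 e; the methoxy member, 0.34 e. Does the barrier go along with the charge on C9?

Among the four members, in two of the four pairs that differ in both, the lower barrier in electronic energy above the separated molecules at ωB97M-V/def2-TZVP//B3LYP-D3(BJ)/def2-SVP in the gas phase goes with the less positive charge on C9 at the transition state, in the other two with the more positive: the two do not go one way together.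

Next come the distances at the transition state. For C9-C5 you find C9-C5 at 1.88 Å at the transition state of the ethyl member and C9-C5 at 1.86 Å at the transition state of the acetamido member. The remaining two values are C9-C5 at 1.90 Å at the transition state of the methylthio member and C9-C5 at 1.93 Å at the transition state of the methoxy member. What about the other new bond? In rising order of the length of C4-O1 at the transition state: the methylthio member, 1.94 Å; the ethyl member, 1.99 Å, and the methoxy member, 1.99 Å, about the same; the acetamido member, 2.05 Å. At the transition state of the acetamido member, C9-C5 is further along than C4-O1. Does the barrier go along with the C4-O1 distance?

Among the four members, in every pair that differs in both, the lower barrier in electronic energy above the separated molecules at ωB97M-V/def2-TZVP//B3LYP-D3(BJ)/def2-SVP in the gas phase goes with the longer C4-O1 distance at the transition state; in one further pair the barrier differs though that distance does not.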